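Notes to self, reading the drawing first: `c1ccc([C:3]#[N+:6][CH2-:8])cc1.FC(F)(F)C[C:5]#[CH:7]>>FC(F)(F)C[C:5]1=[CH:7][C:3](c2ccccc2)=[N:6][CH2:8]1`.

On the left, C3 carries a phenyl ring and a triple bond to N6. N6 bears the formal plus charge and is bonded to C8, a methylene end with the formal minus charge. So the reacting chain runs C3, N6, C8, with the phenyl ring on one terminus and two hydrogens on the other. In the alkyne, C7 is the terminal carbon with its one hydrogen, and C5 carries a methylene group that bears the trifluoromethyl group, so the trifluoromethyl group is one carbon removed from C5.

Two bonds form as drawn: C3-C7 forms between the phenyl-bearing carbon and the terminal alkyne carbon, and C8-C5 forms between the methylene end and the substituted alkyne carbon. The product as drawn holds a five-membered ring with one nitrogen. In that ring C8 is a methylene between N6 and C5, and C7 keeps its hydrogen and sits between C5 and C3. C7-C5 and C3-N6 are each drawn triple on the left and double on the right. The formal charges on N6 and C8 are gone on the right.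

As drawn, from left to right, this step is a 1,3-dipolar cycloaddition of a nitrile ylide to an alkyne.

Conventions for everything below: what follows is electronic energy at B3LYP-D3(BJ)/def2-SVP in the gas phase wherever nothing else is named, with each barrier counted from the complex of the two partners. Also, the charges are IAO charges and the bond orders are of Wiberg's kind, in the IAO basis.

Now walk the path, keeping an eye on C3-C7 and C8-C5. At 1% of the stretch of the path in which the bonds change the electronic energy at B3LYP-D3(BJ)/def2-SVP in the gas phase is 7.3 kcal/mol above the complex of the two partners, with C3-C7 at 2.68 Å (bond order 0.07), C8-C5 at 2.93 Å (0.06).

Where does the transition state lie? The transition state lies at 29% of the stretch of the path in which the bonds change.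

What do C3-C7 and C8-C5 look like at that spot? At 29% of the stretch of the path in which the bonds change the electronic energy at B3LYP-D3(BJ)/def2-SVP in the gas phase is 9.6 kcal/mol above the complex of the two partners, with C3-C7 at 2.44 Å (bond order 0.21), C8-C5 at 2.55 Å (0.18).

How high is the barrier? The calculation finds a 9.6 kcal/mol barrier in electronic energy above the complex of the two partners at B3LYP-D3(BJ)/def2-SVP in the gas phase. Beside it stands an 11.3 kcal/mol barrier in electronic energy above the complex of the two partners at ωB97M-V/def2-TZVP//B3LYP-D3(BJ)/def2-SVP in the gas phase.

How far have the two forming bonds changed at the transition state? The two forming bonds have made 18% of their change in bond order at the transition state, on average: by that measure (under 40% early, over 60% late) it is early; where it lies on the way, in per cent of the stretch, is another measure.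

Next stop on the path: C3-C7 and C8-C5 once more. At 75% of the stretch of the path in which the bonds change the electronic energy at B3LYP-D3(BJ)/def2-SVP in the gas phase is 28.4 kcal/mol below the complex of the two partners, with C3-C7 at 1.97 Å (bond order 0.80), C8-C5 at 1.83 Å (0.83).

The point at 75% of that stretch is not the path's end: its energy stands 61.5 kcal/mol above the minimum at the product end of the path. This step has a reaction energy in electronic energy between the minima at the two ends of the path at B3LYP-D3(BJ)/def2-SVP in the gas phase that comes to -89.9 kcal/mol.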